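The reactant side holds one chain, `C=[CH:8]/[N:4]=[C:3](/C)[N:2](N)[CH3:6]`: a vinyl group on an imine nitrogen, an amidine carbon with a methyl group, and an amine nitrogen that bears a methyl group and an amino group. The product side holds `N[N:2]=[CH2:6]`, `C[C:3]#[N:4]` and `C=[CH2:8]`. C8-H6 forms; C6-H6, N2-C3 and C8-N4 break.

The chain ends as three fragments, and at the product end of the path the product molecules lie side by side in one complex.

The IAO charges on the named atoms, at B3LYP-D3(BJ)/def2-SVP, in e, each at the reactant end of the path, at the transition state and at the product end: H6 0.13, 0.11, 0.14; C6 -0.27, -0.18, -0.21; N2 -0.10, -0.10, -0.15; C3 0.25, 0.17, 0.16; N4 -0.35, -0.31, -0.27; C8 -0.03, -0.13, -0.27.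

C8 is the vinyl carbon bonded to the imine nitrogen N4, and it ends as a carbon of ethene. In the calculation, among the named atoms C8 has become more negative by 0.10 e on the way to the transition state, more than any other.

Signs left aside, there is less charge on the named atoms at the transition state than at the reactant end of the path or at the product end.

Of the whole shift in charge on the named atoms about half lies before the transition state.

Once more in the order reactant end of the path, transition state, product end, the bonds that change have these Wiberg orders (IAO basis, at B3LYP-D3(BJ)/def2-SVP): C8-H6 0.00, 0.65, 0.95; C6-H6 0.95, 0.30, 0.00; N2-C3 1.16, 0.67, 0.00; C8-N4 1.15, 0.46, 0.00; C6-N2 0.99, 1.37, 1.85; C3-N4 1.66, 2.21, 2.87.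

C6-H6 is a bond of the methyl group on the amine nitrogen, and N2-C3 joins that nitrogen to the amidine carbon. By the computed orders, of the bonds that form or break, C6-H6, which breaks, has come furthest at the transition state, 69% of its change in bond order, and N2-C3, which breaks, least, 42%.

C8 is the meeting point of the new bond to hydrogen and the breaking bond to nitrogen.

The Wiberg orders of an atom's own changing bonds, summed at the reactant end of the path, then at the transition state, then at the product end: C8 (C8-H6 and C8-N4): 1.15, 1.11, 0.95, with a value at the transition state that is neither its lowest nor its highest by as much as 0.10.

With H6 on its way from the methyl carbon to the vinyl carbon, the reacting atoms form a ring of six atoms at the transition state. For the passage through this ring the calculation gives a 94.9 kcal/mol barrier in electronic energy above the minimum at the reactant end of the path at ωB97M-V/def2-TZVP//B3LYP-D3(BJ)/def2-SVP in the gas phase.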